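What do the drawn structures of this step show at its reacting atoms, and which bonds change between them? The step is drawn as `C/[N:9]=[N+:1](\C)[N-:4]C(=O)C(F)(F)F.C/[CH:6]=[CH:3]/C>>C[N:9]1[N:1](C)[N:4](C(=O)C(F)(F)F)[C@H:3](C)[C@H:6]1C`. As drawn, from left to right, this step is a 1,3-dipolar cycloaddition of an azimine to an alkene. In the azimine, N9 stands at one end of the three-nitrogen chain; it carries a methyl group and is joined to N1 by a double bond. N1, the middle atom of the chain, carries a second methyl group and the formal positive charge. N4, at the other end, carries the formal negative charge and a trifluoroacetyl group: it is bonded directly to the carbonyl carbon of that group, and the carbon next to the carbonyl holds three fluorine atoms. The alkene is drawn trans, with C6 and C3 joined by the double bond and each bearing one methyl group and one hydrogen. The chain ends meet the alkene carbons: N9-C6 forms at one end and N4-C3 forms at the other. N9-N1 drops to a single bond, and C6-C3 drops to a single bond. The product is a ring of five atoms, running N9, N1, N4, C3, C6, with no formal charge on any of them. Both C3 and C6 are drawn with a defined configuration in the product. The level is B3LYP-D3(BJ)/def2-SVP throughout, and the kind of energy is electronic; the zero of every barrier is the separated molecules; no structure was relaxed in a solvent model: each such model acts on the gas-phase geometries as they are. The barrier of this step is 3.9 kcal/mol in the gas phase, 6.6 kcal/mol in a conductor-like polarizable continuum model of toluene; that makes a shift of +2.7 kcal/mol. In the class as counted, 203 steps, the median of the shifts is +2.3 kcal/mol, and +1.0 kcal/mol to +3.5 kcal/mol is the span of eight in ten; this step belongs to those counted and lies within that span. Where a further step of this class comes in, the class's rule gives that step's barrier in the conductor-like model of toluene as the one in the gas phase plus 2.3 kcal/mol; the margin on that is 1.3 kcal/mol, the span's greatest distance from the median; the margin is on the shift alone, not on how true the continuum model is; at 1.3 kcal/mol the margin is over half of the median's 2.3 kcal/mol: the rule says which way the barrier shifts rather than how far. Carried out on this step, the rule gives 3.9 kcal/mol plus 2.3 kcal/mol, that is 6.2 kcal/mol; the barrier computed in the conductor-like model of toluene is 6.6 kcal/mol; the two lie 0.4 kcal/mol apart, inside the margin; without the 2.3 kcal/mol of the rule the gap is 2.7 kcal/mol. This step's gas-phase barrier is better taken from ωB97M-V/def2-TZVP, which on the same geometries gives 11.3 kcal/mol.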